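`c1ccc([N+:4](=[CH2:8])[O-:6])cc1.O=C1OC[CH:1]=[CH:7]1`

We start with a ring of five atoms, the one that the transition state holds: C8, N4 and O6 from one partner, C7 and C1 from the other. Let us write the whole step on the board: `c1ccc([N+:4](=[CH2:8])[O-:6])cc1.O=C1OC[CH:1]=[CH:7]1>>O=C1OC[C@H:1]2[O:6][N:4](c3ccccc3)[CH2:8][C@@H:7]12`. The step drawn here, read from left to right, is a 1,3-dipolar cycloaddition of a nitrone to an alkene.

In the left partner, C8 is a methylene end joined by a double bond to N4. N4 carries a formal positive charge, a phenyl ring and O6, and O6 carries a formal negative charge. In the right partner, C1 and C7 are the two alkene carbons of a five-membered ring whose other three atoms are a methylene carbon, a ring oxygen and a carbonyl carbon. C1 stands next to the methylene carbon, and C7 stands next to the carbonyl carbon.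

Comparing the two sides of the board, we see that two bonds form: C8-C7 and O6-C1. C8-N4 drops to a single bond, and C7-C1 drops to a single bond. The five atoms close into a new ring, fused to the old one along C7-C1. The shape of the transition state is endo: the rest of the alkene's ring, the ring that holds C7 and C1, points to the side of N4.

Our bookkeeping goes on the board next. Unless something else is named, an energy here is an electronic energy at B3LYP-D3(BJ)/def2-SVP in the gas phase, and a barrier is counted from the complex of the two partners. The bond orders are of Wiberg's kind, in the IAO basis.

Now we walk the path from the reactant end, with our eyes on C8 and C7, and on O6 and C1. 24% into the stretch of the path in which the bonds change, the electronic energy at B3LYP-D3(BJ)/def2-SVP in the gas phase stands at 7.0 kcal/mol above the complex of the two partners; C8-C7 is 2.52 Å long (bond order 0.11), O6-C1 is 2.30 Å long (0.15).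

How high is the top of this path? The calculation finds a barrier of 12.8 kcal/mol in electronic energy above the complex of the two partners at B3LYP-D3(BJ)/def2-SVP in the gas phase. Beside it we write a barrier of 15.7 kcal/mol in electronic energy above the complex of the two partners at ωB97M-V/def2-TZVP//B3LYP-D3(BJ)/def2-SVP in the gas phase.

Where along the path does the transition state lie? The transition state comes at 53% of the stretch of the path in which the bonds change. How far have the two forming bonds come there, in terms of bond order? The two forming bonds have made 40% of their change in bond order at the transition state, on average: by that measure (under 40% early, over 60% late) it is central; where it lies on the way, in per cent of the stretch, is another measure. Which of the two has come further at that point? At the transition state, O6-C1 and C8-C7 are about equally far along. Do C8-C7 and O6-C1 change together along the path, or one after the other? Along the path O6-C1 and C8-C7 change together. Where is each of them half changed? C8-C7 is half changed at 60% of the stretch of the path in which the bonds change, and O6-C1 is half changed at 59% of that stretch.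

We turn back to the atoms C8, C7, O6 and C1. 98% into the stretch of the path in which the bonds change, the electronic energy at B3LYP-D3(BJ)/def2-SVP in the gas phase stands at 15.8 kcal/mol below the complex of the two partners; C8-C7 is 1.63 Å long (bond order 0.92), O6-C1 is 1.57 Å long (0.87).

At 98% of that stretch the path is not yet at its end: the energy there lies 6.4 kcal/mol above the minimum at the product end of the path. For the step as drawn, the calculation gives a reaction energy of -22.2 kcal/mol in electronic energy between the minima at the two ends of the path at B3LYP-D3(BJ)/def2-SVP in the gas phase.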